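`C[c:4]1[c:8](O)[n:5][nH][c:2]1O`

Around C2, C4, C8 and N5, which bonds have to be made and which have to change their order in `C[c:4]1[c:8](O)[n:5][nH][c:2]1O>>C[C:4]1=[C:8](O)[N:5]2N[C@:2]21O`? A class here gathers steps in which the same bonds change; in this step a carbon-nitrogen bond forms, an aromatic carbon-carbon bond becomes a double bond, an aromatic carbon-carbon bond becomes a single bond, two aromatic carbon-nitrogen bonds become single bonds and an aromatic nitrogen-nitrogen bond becomes a single bond; its fellow members are steps that start from one molecule, from two public data sets, recomputed here. The class takes in which changing bonds share an atom and leaves out all else in a structure; in size the members go up to 10 non-hydrogen atoms.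

The reactant is a pyrazole: a five-membered aromatic ring of three carbons and two adjacent nitrogens. C4 carries the methyl group and stands between C8 and C2. C8 and C2 each carry a hydroxy group. N5 carries no hydrogen, and the other ring nitrogen, which links N5 to C2, carries one. The one bond to be made is C2-N5: C2 and N5 share the N-H nitrogen as a neighbour, so the new bond spans that atom. C2-C4 drops to a single bond, as does C8-N5, and C8-C4 rises to a double bond. The product is a fused bicycle of a three-membered ring and a four-membered ring that share the new bond. One ring holds both nitrogens and C2; the other holds C2, N5, C8 and C4. C2 now bears four single bonds, to the hydroxy oxygen, to both nitrogens and to C4, and it is a stereocentre as drawn. N5 bears three single bonds, to C2, C8 and the other nitrogen.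

B3LYP-D3(BJ)/def2-SVP, gas phase, for energies, geometries and harmonic frequencies alike; in this class one molecule passes through the saddle point, and both barriers count from the minimum at the reactant end of the path. No vibration is ever at rest; what all of them keep at absolute zero is the zero-point energy, and its change enters the barrier. For this step the calculation gives 92.5 kcal/mol in electronic energy and 90.5 kcal/mol with zero-point energy: its correction is -2.0 kcal/mol. Four in five of 54 counted steps of the class show a correction from -3.4 kcal/mol to -2.2 kcal/mol, median -2.9 kcal/mol; this step's correction lies over that range. To estimate a further step of this class, take 2.9 kcal/mol off its electronic barrier and expect to be within 0.7 kcal/mol, as for at least four in five counted steps. What the median correction gives here, 89.6 kcal/mol, misses the computed 90.5 kcal/mol by 0.9 kcal/mol: outside the margin.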